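`C[C:5](C)=[S+:7][O-:4].O=C/[CH:9]=[CH:8]/c1ccco1`

Two methyl groups on C5, a formyl group on C9 and a furan ring on C8: these are the substituents that the drawing places at the reacting carbons of `C[C:5](C)=[S+:7][O-:4].O=C/[CH:9]=[CH:8]/c1ccco1>>C[C:5]1(C)[S:7][O:4][C@@H:9](C=O)[C@@H:8]1c1ccco1`. As drawn, from left to right, this step is a 1,3-dipolar cycloaddition of a sulfine (a thiocarbonyl oxide) to an alkene.

In the sulfine, C5 carries its two methyl groups and no hydrogen, and a double bond joins it to S7. S7 bears a formal positive charge and is joined by a single bond to O4, which bears a formal negative charge. In the alkene, a double bond joins C8 and C9. It is drawn trans, and each of these two carbons carries one hydrogen. C9 is bonded to the carbon of the formyl group, so a carbonyl group stands next to the reacting double bond. C8 is bonded to the furan at the ring carbon adjacent to the furan oxygen.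

Two bonds form, C5-C8 and O4-C9. C5-S7 drops to a single bond, and C8-C9 drops to a single bond. S7-O4 is drawn as a single bond on both sides of the arrow, and the formal charges on S7 and O4 are absent from the product. Nothing leaves: every atom of the two reactants is found again in `CC1(C)SO[C@@H](C=O)[C@@H]1c1ccco1`.

As drawn, that product is a saturated ring of five atoms, running C5, S7, O4, C9, C8 and back to C5, with sulfur and oxygen as neighbours. C5 still carries both methyl groups and now has bonds to S7 and C8. C9 still carries the formyl group and is now bonded to O4. C8 still carries the furan and is now bonded to C5. The formyl group and the furan therefore stand on adjacent ring carbons, and both of these carbons are drawn as stereocentres. None of the bonds inside the furan or the formyl group appears among those that change.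

In the calculation, the reacting atoms at the saddle point form a ring of five atoms, and the arrangement is endo, with the formyl group s-trans to the reacting C8-C9 double bond. The path was followed from that saddle point down to both ends. How far have C5-C8 and O4-C9 come at that point, and where does this step stand among its like?

A bond's progress is the share made of its change in Wiberg bond order from end to end of the path; the energies, electronic, in the gas phase, at B3LYP-D3(BJ)/def2-SVP, count from the complex of the two partners. 22.8 kcal/mol is the barrier, -19.3 kcal/mol the reaction energy. The saddle point has C5-C8 at 2.27 Å (bond order 0.37) and O4-C9 at 2.01 Å (bond order 0.38). There the two forming bonds have come 39% of their way on the mean; in its class, 299 steps computed alike, the median is 37% and eight of ten lie between 33% and 39%: this step lies at the upper edge of that span, within a point of its end. Cut in two at their median reaction energy, -30.6 kcal/mol, these steps part so: the more downhill half has its saddle points at a median of 36%, the other half at 38%: in this class the bonds have come less far at the saddle points of the more downhill steps; this step is of the less downhill half. Three classes computed alike, in the order of their median reaction energies, each with that median and with the median of how far the bonds have come at its saddle points: 223 steps of the kind a 1,3-dipolar cycloaddition of a nitrone to an alkyne: -43.3 kcal/mol, 31%; this step's own class, 299 steps: -30.6 kcal/mol, 37%; 34 steps of the kind a Nazarov cyclisation: -2.8 kcal/mol, 45%. Eight of ten or more of the steps of this step's class keep within 4 points of its median; allow for as much on a next step of the class; less far the more downhill that next step is. Oxidised sulfur needs a larger basis than def2-SVP. B3LYP-D3(BJ)/def2-SVP puts this step's barrier too low: on the same geometries ωB97M-V/def2-TZVP gives 31.5 kcal/mol. At ωB97M-V/def2-TZVP the median reaction energy for this step's class would be about -27 kcal/mol in place of -30.6 kcal/mol.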